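`O=[S@:4](C1CCC1)[O:1][CH2:2][CH:5]=[CH2:7]`

I start with the drawing. S4 carries a four-membered carbon ring, an oxygen drawn double and O1. O1 carries the allyl chain: C2 is a methylene, C5 is the inner alkene carbon and C7 is the terminal alkene carbon. The whole change is `O=[S@:4](C1CCC1)[O:1][CH2:2][CH:5]=[CH2:7]>>O=[S@@:4](C1CCC1)([CH2:7][CH:5]=[CH2:2])=[O:1]`.

As drawn, from left to right, this step is a [2,3] rearrangement of an allyl sulfinate to an allyl sulfone.

I read the bonds off both sides. C7-S4 forms and C2-O1 breaks. C7-C5 drops to a single bond. C5-C2 rises to a double bond, and O1-S4 rises to a double bond. The reacting atoms at the transition state form a ring of five atoms. Sulfur ends up bonded to carbon at the far end of the chain, and the four-membered ring stays on sulfur throughout.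

So I have three questions. How high is this saddle point? Does its height stay one number when I change the kind of energy? Does it stay one number when I change the level?

I need a convention now. Here the level is ωB97M-V/def2-TZVP//B3LYP-D3(BJ)/def2-SVP in the gas phase, energies are told in electronic energy and a barrier is measured from the reactant at its lowest located minimum, save where something else is named. The climb comes out as a barrier of 37.2 kcal/mol at ωB97M-V/def2-TZVP//B3LYP-D3(BJ)/def2-SVP in the gas phase, in electronic energy, above the reactant at its lowest located minimum.

I take the kinds of energy one at a time. The next entry is a barrier of 35.8 kcal/mol at ωB97M-V/def2-TZVP//B3LYP-D3(BJ)/def2-SVP in the gas phase, in electronic energy with zero-point energy, above the reactant at its lowest located minimum. Then comes a barrier of 35.5 kcal/mol at ωB97M-V/def2-TZVP//B3LYP-D3(BJ)/def2-SVP in the gas phase, in enthalpy, above the reactant at its lowest located minimum.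

The free energy of activation is the difference in free energy between the saddle point and the reactant.

I write down a barrier of 36.3 kcal/mol at ωB97M-V/def2-TZVP//B3LYP-D3(BJ)/def2-SVP in the gas phase, in free energy (harmonic, 1 atm), above the reactant at its lowest located minimum. The low modes give a barrier of 36.2 kcal/mol at ωB97M-V/def2-TZVP//B3LYP-D3(BJ)/def2-SVP in the gas phase, in free energy (low modes after Grimme, 1 atm), above the reactant at its lowest located minimum. Now the standard state: I note a barrier of 36.3 kcal/mol at ωB97M-V/def2-TZVP//B3LYP-D3(BJ)/def2-SVP in the gas phase, in free energy (harmonic, 1 M), above the reactant at its lowest located minimum. My last entry of this kind is a barrier of 36.2 kcal/mol at ωB97M-V/def2-TZVP//B3LYP-D3(BJ)/def2-SVP in the gas phase, in free energy (low modes after Grimme, 1 M), above the reactant at its lowest located minimum.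

I turn to the level of theory and hold the geometries still. Keeping the structures of the saddle point and of the minima on both sides as B3LYP-D3(BJ)/def2-SVP gave them, the barrier in electronic energy above the reactant at its lowest located minimum in the gas phase is 37.5 kcal/mol at B3LYP-D3(BJ)/def2-SVP, 29.3 kcal/mol at B3LYP-D3(BJ)/def2-TZVP, 38.9 kcal/mol at M06-2X/def2-TZVP and 37.2 kcal/mol at ωB97M-V/def2-TZVP. I take the shifts one by one. First, going from B3LYP-D3(BJ)/def2-SVP to B3LYP-D3(BJ)/def2-TZVP//B3LYP-D3(BJ)/def2-SVP, in electronic energy in the gas phase, lowers the barrier, counted from the reactant at its lowest located minimum, by 8.2 kcal/mol. Second, going from B3LYP-D3(BJ)/def2-SVP to M06-2X/def2-TZVP//B3LYP-D3(BJ)/def2-SVP, in electronic energy in the gas phase, raises the barrier, counted from the reactant at its lowest located minimum, by 1.4 kcal/mol.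

Where does the step lead?

The path shows a reaction energy of 3.4 kcal/mol at B3LYP-D3(BJ)/def2-SVP in the gas phase, in electronic energy, between the minima at the two ends of the path.

The step has a reaction energy of -11.0 kcal/mol at ωB97M-V/def2-TZVP//B3LYP-D3(BJ)/def2-SVP in the gas phase, in electronic energy, between the minima at the two ends of the path.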